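The bonds to be made and broken, named by their atom labels, are read off the reaction as drawn: `O=[C:5]=[CH:2]/[CH:8]=[C:1](/Cc1ccccc1)[CH:6]=[CH2:9]>>O=[C:5]1[CH2:9][CH:6]=[C:1](Cc2ccccc2)[CH:8]=[CH:2]1`. The step drawn here, read from left to right, is a six-electron ring closure of a dienylketene to a cyclohexa-2,4-dienone.

The reactant, `[CH2:9]=[CH:6]/[C:1](=[CH:8]\[CH:2]=[C:5]=O)Cc1ccccc1`, is an open chain of six carbons that runs C5, C2, C8, C1, C6, C9, with the oxygen on C5. As drawn, it holds three carbon-carbon double bonds: C5-C2, which belongs to the ketene, then C8-C1 and C6-C9. The product, `O=[C:5]1[CH:2]=[CH:8][C:1](Cc2ccccc2)=[CH:6][CH2:9]1`, is a cyclic ketone. Its ring has six members, all of them carbon. Read round that ring from the carbonyl carbon, the atoms run C5, C9, C6, C1, C8, C2.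

One new bond is needed: C5-C9 forms, and it joins the two ends of the chain. Nothing breaks as drawn, for every pair of atoms bonded in the reactant is still bonded in the product. The other five bonds on the list change only in order. C5-C2 drops to a single bond. C2-C8 rises to a double bond. C8-C1 drops to a single bond. C1-C6 rises to a double bond. C6-C9 drops to a single bond.

The atoms of the chain differ in what they carry. C5 bears the oxygen and no hydrogen: it is the central carbon of the ketene in the reactant and the carbonyl carbon in the product. C9 is a methylene end in the reactant and keeps both of its hydrogens in the product, where it stands in the ring next to C5. C2, C8 and C6 each carry one hydrogen, on both sides of the arrow, and no hydrogen changes its carbon. C1 carries the benzyl group and no hydrogen, and the methylene of that group is joined directly to C1. Apart from the oxygen on C5, this is the only substituent on the chain. The benzyl-bearing carbon C1 is bonded to neither C5 nor C9, and C6 lies between C1 and C9. None of the bonds within the benzyl group is among those that change.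

At B3LYP-D3(BJ)/def2-SVP in the gas phase: electronic energies, counted from the minimum at the reactant end of the path; a bond's progress is the share made of its change in Wiberg bond order between the path's two ends. 7.1 kcal/mol is the barrier, -30.0 kcal/mol the reaction energy. The saddle point in numbers: C5-C9 2.19 Å (bond order 0.29). The 94 steps of its class, computed alike, have a median of 28% for how far the forming bond has come at the saddle point, and eight of ten lie between 25% and 29%; here it is 28%: this step lies at that median. Up to a reaction energy of -28.2 kcal/mol, their median, these steps make up the more downhill half, with saddle points at a median of 27%; the other half at 28%: within a point of each other: in this class the two halves do not part; this step is of the more downhill half. Taken class by class, 87 classes computed alike: the classes' saddle points lie at a median of 27% in the third with the most downhill median reaction energies (-107.9 kcal/mol to -31.5 kcal/mol), 39% in the middle third, 51% in the third at the uphill end (-9.5 kcal/mol to +39.7 kcal/mol); this step's class, at -28.2 kcal/mol, belongs to the middle third; for related steps textbooks know this direction, the more downhill the earlier the saddle point, as the Hammond postulate. In this step's class the bonds have come within 3 points of the class's median in eight of ten or more of the steps: so much to allow for on a next step of the class.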